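Look at the drawing before anything else, and ask which groups sit on the reacting atoms. Take the methoxy member, with its labels: `C=C[N:1]=[N+:4]=[N-:2].CO/[CH:8]=[CH:3]/C>>C=C[N:1]1[N:4]=[N:2][C@@H:8](OC)[C@@H:3]1C`. The azide carries a vinyl group on N1, and N2 is its terminal nitrogen. On the alkene, C3 bears a methyl group and C8 bears a methoxy group. The methyl member, `C=C[N:1]=[N+:4]=[N-:2].C/[CH:3]=[CH:8]/C>>C=C[N:1]1[N:4]=[N:2][C@@H:8](C)[C@@H:3]1C`, differs in one place: the group on C8 is methyl. That change sits directly on a reacting atom, C8, which gains a bond. In both members N1-C3 and N2-C8 form, and the product is a five-membered ring.

What would you guess from these structures alone? The forecaster reasoned that an oxygen lone pair would raise the filled orbital of the alkene more strongly than a methyl group could. It reasoned too that this orientation would be the mismatched one, with the oxygen-bearing C8 going to the terminal nitrogen N2. That mismatch should give back part of the benefit. The forecaster concluded that the methoxy member would still have the lower barrier, by a reduced margin.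

Unless something else is named, barriers are counted from the separated molecules and given in electronic energy, in the gas phase, at ωB97M-V/def2-TZVP//B3LYP-D3(BJ)/def2-SVP. The blind forecast that the methoxy member would have the lower barrier does not hold: the barrier in electronic energy above the separated molecules at ωB97M-V/def2-TZVP//B3LYP-D3(BJ)/def2-SVP in the gas phase for the methoxy member, 23.7 kcal/mol, is higher than that for the methyl member, 20.9 kcal/mol. As for the size of the difference, the blind forecast of 1.5 kcal/mol for the gap by which the methoxy member would lie below the other, both barriers taken in electronic energy above the separated molecules at ωB97M-V/def2-TZVP//B3LYP-D3(BJ)/def2-SVP in the gas phase, came out 4.3 kcal/mol too large. In the calculation, the barrier in electronic energy above the separated molecules at ωB97M-V/def2-TZVP//B3LYP-D3(BJ)/def2-SVP in the gas phase of the methoxy member lies 2.8 kcal/mol above that of the methyl member.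

Now move on to the transition state, where the reacting atoms form a ring of five. By bond order is meant the Wiberg bond order in the IAO basis, by charge the IAO charge, at B3LYP-D3(BJ)/def2-SVP. Which bond do you ask about at the outset? Take the one to C8, the atom that holds the changed group: N2-C8 at the transition state of the methyl member, 2.13 Å, is shorter than that bond at the transition state of the methoxy member, 2.19 Å. Next comes the bond to C3, which carries a methyl group in both members: N1-C3 at the transition state of the methyl member, 2.20 Å, is longer than that bond at the transition state of the methoxy member, 2.15 Å.

How do the two bonds compare inside each member? N2-C8 at the transition state of the methoxy member, 2.19 Å, is longer than N1-C3, 2.15 Å, and at the transition state of the methoxy member, N2-C8 and N1-C3 are about equally far along. Turning to the methyl member, N1-C3 at the transition state of the methyl member, 2.20 Å, is longer than N2-C8, 2.13 Å. And where on the path does this point sit? The transition state is early in both members.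

What about the charges on the four atoms of the new bonds? Go back to C8: the charge on C8 at the transition state of the methoxy member, 0.05 e, is more positive than that at the transition state of the methyl member, -0.13 e. At N2, the nitrogen bonding to C8, the charge on N2 at the transition state of the methyl member, -0.16 e, is more positive than that at the transition state of the methoxy member, -0.20 e. At C3, the charge on C3 at the transition state of the methyl member, -0.07 e, is more positive than that at the transition state of the methoxy member, -0.11 e. At N1, the charge on N1 at the transition state of the methyl member, -0.19 e, and that at the transition state of the methoxy member, -0.18 e, are about the same.

Where does the step end? Computed for both members, the reaction energy in electronic energy between the separate, relaxed molecules of the two sides at ωB97M-V/def2-TZVP//B3LYP-D3(BJ)/def2-SVP in the gas phase for the methyl member, -34.2 kcal/mol, and that for the methoxy member, -33.2 kcal/mol, are about the same. Last, the calculation sets the two barriers side by side once again: the barrier in electronic energy above the separated molecules at B3LYP-D3(BJ)/def2-SVP in the gas phase for the methyl member, 14.1 kcal/mol, is lower than that for the methoxy member, 16.6 kcal/mol.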